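`Br[c:6]1[n:4][n:3][cH:2][n:9][n:5]1.C[C:1]#[CH:8]`

Two bonds have to be made, C6-C1 and C2-C8, and none has to be broken, in the reaction `Br[c:6]1[n:4][n:3][cH:2][n:9][n:5]1.C[C:1]#[CH:8]>>C[C:1]1=[CH:8][C@H:2]2[N:3]=[N:4][C@:6]1(Br)[N:5]=[N:9]2`. The step drawn here, read from left to right, is a Diels-Alder reaction of an azine with an alkyne. The azine is a six-membered ring of four nitrogen atoms and two carbon atoms, read round as C6, N4, N3, C2, N9, N5, with the two carbons opposite each other. C6 carries bromine and C2 carries hydrogen. The alkyne is propyne: C1 bears a methyl group and the terminal C8 bears hydrogen. As drawn, the methyl-bearing C1 joins the bromine-bearing C6, and the hydrogen-bearing C8 joins C2. C1-C8, a triple bond in the alkyne, is a double bond in the product. In the azine ring, C6-N5, C6-N4, N9-C2 and N3-C2 each drop to a single bond, while N5-N9 and N4-N3 each rise to a double bond. The product is bicyclic: C6 and C2 are its bridgeheads, linked by three bridges of two atoms each, namely N4 and N3, N5 and N9, C1 and C8. Each barrier stands above the separated molecules; the level is B3LYP-D3(BJ)/def2-SVP throughout, and the kind of energy is electronic; every structure stays as optimised in the gas phase; a solvent model changes the energy alone. The barrier of this step is 13.2 kcal/mol in a conductor-like polarizable continuum model of acetonitrile, 14.9 kcal/mol in the SMD (solvation model based on density) continuum model of acetonitrile; that makes a shift of +1.7 kcal/mol. Taking the 182 counted steps of the class together, the barrier shifts by a median of +1.8 kcal/mol, in eight of ten steps by +1.3 kcal/mol to +2.3 kcal/mol; this step belongs to those counted and lies within that span. For a further step that belongs to this class, add 1.8 kcal/mol to the value in the conductor-like model of acetonitrile, and the result estimates that step's barrier in the SMD model of acetonitrile; the margin that goes with the estimate is 0.5 kcal/mol, the span's greatest distance from the median; that margin is on the change of model alone. For the step at hand, 13.2 kcal/mol plus 1.8 kcal/mol gives 15.0 kcal/mol; computed in the SMD model of acetonitrile, the barrier is 14.9 kcal/mol; the two lie 0.1 kcal/mol apart, inside the margin; without the 1.8 kcal/mol of the rule the gap is 1.7 kcal/mol.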